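The bonds that have to be made and broken are read from the labelled reaction `O=[S@:5]1[CH2:8][CH:9]=[CH:6][C@@H:3](C2CC2)[O:7]1>>O=[S:5]=[O:7].C1CC1/[CH:3]=[CH:6]/[CH:9]=[CH2:8]`. The step drawn here, read from left to right, is a retro-hetero-Diels-Alder loss of sulfur dioxide from a sultine to a diene. The reactant is a six-membered ring of S5, C8, C9, C6, C3 and O7. S5 is a stereocentre: it carries an exocyclic oxygen through a double bond and has single bonds to O7 and to C8, a methylene carbon. C3, the second stereocentre, carries one hydrogen and a cyclopropyl group and has a single bond to O7. The ring's double bond joins C9 and C6. Two bonds break, C8-S5 and C3-O7, and no bond forms between atoms that are apart in the reactant. C8-C9 rises to a double bond, C6-C3 rises to a double bond, O7-S5 rises to a double bond, and C9-C6 drops to a single bond. Sulfur dioxide departs with S5 double-bonded to both oxygens. The open-chain diene ends in a methylene at C8, and its C6-C3 double bond is E as drawn. At the saddle point the reacting atoms form a ring of six atoms, endo in shape. In this class one molecule passes through the saddle point; its barriers here are measured from the reactant at its lowest located minimum, at B3LYP-D3(BJ)/def2-SVP, gas phase, on that level's own geometries and harmonic frequencies. To the electronic barrier is added the change in zero-point energy, the energy that a molecule's vibrations keep even at absolute zero. This step's barrier: 17.6 kcal/mol in electronic energy, 16.0 kcal/mol with zero-point energy; the correction is -1.6 kcal/mol. Four in five of 324 counted steps of the class show a correction from -1.9 kcal/mol to -1.5 kcal/mol, median -1.7 kcal/mol; this step's correction lies inside that range. A margin of 0.2 kcal/mol around the electronic barrier less 1.7 kcal/mol took in at least four in five of these steps: keep it for a further step. The rule's answer for this step is 15.9 kcal/mol, the calculated barrier 16.0 kcal/mol; they part by 0.1 kcal/mol: inside the margin.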